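The reactant `COC(=O)[C:7]1=[CH:5][N:8](C)[C:9](=[O:10])[C:1]1=[O:2]` is a five-membered ring with a methyl group on its nitrogen and a methyl ester group on one of its carbons. C9 is a carbonyl carbon that carries O10, and it stands between the ring nitrogen N8 and C1, a second carbonyl carbon that carries O2. C1 is bonded to C7, which bears the ester group. C7 is joined by a double bond to C5, and C5 is bonded to N8. The step as drawn is `COC(=O)[C:7]1=[CH:5][N:8](C)[C:9](=[O:10])[C:1]1=[O:2]>>COC(=O)[C:7](/[CH:5]=[N:8]/C)=[C:1]=[O:2].[C-:9]#[O+:10]`. As drawn, from left to right, this step is a loss of carbon monoxide from a pyrrole-2,3-dione to an imidoylketene. N8-C9 and C9-C1 break, and C9 leaves with O10 as carbon monoxide. In the drawn product, N8-C5 rises to a double bond, C1-C7 rises to a double bond, C9-O10 rises to a triple bond, and C7-C5 drops to a single bond.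

From the structures one would expect the two breaking bonds to differ. The forecaster reasoned that C9-C1 would be intrinsically weak because it joins two carbonyl carbons. It argued that the ester group and the ring nitrogen should ease that cleavage through C7 and C5. The forecaster judged N8-C9 to be an amide bond strengthened by the nitrogen lone pair. It concluded that C9-C1 would break before N8-C9. The path should then run in two stages through a single transition state. The forecaster reasoned that one bond would be largely broken at that transition state while the other would have barely begun to change. It inferred that the transition state would be central. The forecaster also judged the height of the barrier from the heating that it expected such a ring to need.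

Two conventions apply to the numbers below. By bond order is meant the Wiberg bond order in the IAO basis. Unless something else is named, an energy here is an electronic energy at B3LYP-D3(BJ)/def2-SVP in the gas phase and a barrier is counted from the minimum at the reactant end of the path.

Attention goes to C9 and its two ring neighbours, N8 and C1. 3% into the stretch of the path in which the bonds change, the electronic energy at B3LYP-D3(BJ)/def2-SVP in the gas phase stands at 7.7 kcal/mol above the minimum at the reactant end of the path; N8-C9 is 1.44 Å long (bond order 1.03), C9-C1 is 1.70 Å long (0.79).

Where does the transition state lie? The transition state is reached at 56% of the stretch of the path in which the bonds change. Around C9, 56% into the stretch of the path in which the bonds change, the electronic energy at B3LYP-D3(BJ)/def2-SVP in the gas phase stands at 39.4 kcal/mol above the minimum at the reactant end of the path; N8-C9 is 2.11 Å long (bond order 0.30), C9-C1 is 2.25 Å long (0.26). The blind forecast that the transition state would be central does not hold: at the transition state the two breaking bonds stand, on average, at 72% of their change in bond order; under 40% counts as early and over 60% as late, so it is late; the per cent of the stretch measures something else, the place on the way.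

Do the two bonds change together or one after the other? The blind forecast that C9-C1 would change before N8-C9 along the path is one that the numbers lean against: they put N8-C9 ahead in reaching half of its change, though not by enough on every measure for a firm call. N8-C9 reaches half of its change at 36% of the stretch of the path in which the bonds change. C9-C1 reaches half of its change at 42% of that stretch.

For the profile as a whole, the blind forecast that the path would run in two stages does not hold: the path runs in one stage.

How high is the climb? The calculation gives a 38.2 kcal/mol barrier at ωB97M-V/def2-TZVP//B3LYP-D3(BJ)/def2-SVP in the gas phase, in electronic energy, above the minimum at the reactant end of the path. The energies of the path itself come to a 39.4 kcal/mol barrier at B3LYP-D3(BJ)/def2-SVP in the gas phase, in electronic energy, above the minimum at the reactant end of the path. The blind forecast of 34.0 kcal/mol for the barrier in electronic energy above the minimum at the reactant end of the path at B3LYP-D3(BJ)/def2-SVP in the gas phase lies 5.4 kcal/mol under the calculated value.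

From the point at 56% of the stretch of the path in which the bonds change, the energy has 8.2 kcal/mol yet to fall to the minimum at the product end of the path. The step carries a reaction energy of 31.2 kcal/mol at B3LYP-D3(BJ)/def2-SVP in the gas phase, in electronic energy, between the minima at the two ends of the path. B3LYP-D3(BJ)/def2-SVP puts this step's reaction energy too high: on the same geometries ωB97M-V/def2-TZVP gives +23.1 kcal/mol.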